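Here is today's case: `n1(C[N:9]2CCCC[C@@H]2C)nc(-c2ncccc2)oc1=O.c1c([CH2:6][Br:3])ccc(F)c1>>C[C@H]1CCCC[N@@+:9]1(Cn1nc(-c2ccccn2)oc1=O)[CH2:6]c1ccc(F)cc1.[Br-:3]`.

The forecaster thought of charge at once: two neutral partners would have to part as an ammonium cation and a bromide anion. The change drawn is a displacement of halide from an alkyl halide by a tertiary amine. Read the drawing with me: N9-C6 forms and C6-Br3 breaks.

So what would you say about the barrier, with only these structures to go on? The forecaster reasoned that only the attraction between the separating ions would ease the growing charge, so the barrier should be raised. What might help? The benzylic position should help, since the aromatic ring would spread out some of that charge. And what might hurt? The forecaster judged N9 a weaker nucleophile than a simple trialkylamine, since its methylene link carried an electron-withdrawing ring. It reasoned that the neighbouring ring methyl and the linked heterocycle would both hinder approach, which should raise the barrier and keep the forming bond somewhat long. The forecaster expected the departing bromide to find contacts with polarised hydrogens, and that should offset part of the rise. It thought the pyridine and the other heterocycle would offer a polarisable environment as well.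

What about the two bonds? The forecaster pictured a benzylic carbon with both bonds fairly long at the saddle point. It expected C6-Br3 to be stretched well beyond its normal length and N9-C6 to stay longer than a finished ammonium bond. From all these effects the forecaster guessed one barrier and one length for each changing bond.

Now leave the drawing and turn to the calculation. Values are gas-phase electronic energy, counted from the complex of the two partners, save where noted. OrbMol v2 (a neural network potential) produced both energies and geometries.

How high does the barrier lie, then? For this step you get a 37.9 kcal/mol barrier. The blind forecast of 25.0 kcal/mol for the barrier proved 12.9 kcal/mol too low. The path started from one initial conformer.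

Next, the bonds, and you need one definition for them. Charges and Wiberg bond orders come from GFN2-xTB.

Where does the breaking bond stand? Look at the reactant, where you meet a C6-Br3 distance of 1.96 Å at the reactant end of the path. Now look at the saddle point, which has C6-Br3 with a bond order of 0.44 at the transition state and a C6-Br3 distance of 2.68 Å at the saddle. The guess of 2.55 Å for C6-Br3 came out 0.13 Å too short.

And the forming bond? Take the product as your reference, with N9-C6 of length 1.53 Å at the path's end. Back at the saddle point, you find N9-C6 with a bond order of 0.33 at the saddle and an N9-C6 distance of 2.04 Å in the transition structure. The forecast of 2.10 Å for N9-C6 turned out 0.06 Å too long. The potential was fitted to ωB97M-V/def2-TZVPD.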